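`Fc1ccc([C@@H:3]2[CH2:9][CH:1]=[N:6]2)cc1>>Fc1ccc(/[CH:3]=[N:6]/[CH:1]=[CH2:9])cc1`

`c1cc([C@H:3]2[N:6]=[CH:1][CH2:9]2)ccn1>>c1cc(/[CH:3]=[N:6]/[CH:1]=[CH2:9])ccn1`

The two reactions shown share their class: either one, taken from left to right as drawn, is a four-electron ring opening of a 1-azetine.

A single group tells the two structures apart: the 4-fluorophenyl member carries a 4-fluorophenyl ring where the 4-pyridyl member carries a 4-pyridyl ring. On the left-hand side of each reaction stands a four-membered ring that holds one nitrogen atom and three carbon atoms. Its atoms run from C3 through C9 and C1 to N6 and back to C3. On the right-hand side stands an open chain, with the same four atoms in the sequence C3, N6, C1, C9. In both reactions C9-C3 breaks, which opens the ring. C9-C1 rises to a double bond, N6-C3 rises to a double bond, and C1-N6 drops to a single bond. The changed group stands on C3 on each side, an atom whose bonds change: on a ring carbon at the left, and at the right on the end of the chain. Within the group, the atom that differs lies further off. The fluorine of the 4-fluorophenyl member is bonded to the ring carbon opposite the point of attachment to C3, and the 4-pyridyl member has its ring nitrogen at that opposite position.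

The four numbers rest on the structures optimised in the gas phase; two reaction energies within 1.0 kcal/mol of each other are too close to call; otherwise the more negative one is named as the lower; the level B3LYP-D3(BJ)/def2-SVP and electronic energy are common to the four reaction energies; either member's reaction energy is a difference between the reactant and the product, each at its lowest located minimum: right-hand side less left-hand side.

In the gas phase the reaction energy of the 4-fluorophenyl member is -16.2 kcal/mol and that of the 4-pyridyl member -14.6 kcal/mol, so that the 4-fluorophenyl member lies 1.6 kcal/mol lower.

In a conductor-like polarizable continuum model of toluene, -15.7 kcal/mol is computed as the reaction energy of the 4-fluorophenyl member, -13.8 kcal/mol as that of the 4-pyridyl member: a difference of 1.9 kcal/mol, and the 4-fluorophenyl member lies lower.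

The 4-pyridyl member's reaction energy less the 4-fluorophenyl member's equals the energy of an exchange on paper, in which the 4-pyridyl member's reaction runs forwards and the 4-fluorophenyl member's backwards.

Between the gas phase and the conductor-like model of toluene the shifts in reaction energy are +0.5 kcal/mol for the 4-fluorophenyl member, +0.8 kcal/mol for the 4-pyridyl member: the difference goes from +1.6 kcal/mol to +1.9 kcal/mol, a change of 0.3 kcal/mol.

For this class the count runs over 313 pairs, which draw on 264 reactions: by size, reaction energies shift by 0.5 kcal/mol in the median and differences change by 0.2 kcal/mol; eight in ten differences change by no more than 0.5 kcal/mol; of 232 pairs with a lower member in the gas phase, that member is still the lower in the conductor-like model of toluene in 225, the other one in none, and the call is too close in 7; this pair is one of the pairs counted for the class.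

On a further pair from this class, no correction is applied: the difference in the gas phase is taken over in the conductor-like model of toluene, and eight times out of ten that misses by 0.5 kcal/mol or less; in 225 of the 232 ranked pairs the lower member stays the same; for a single reaction energy the median shift is 0.5 kcal/mol: at least twice a difference's 0.2 kcal/mol; whether the continuum model is right in itself, these counts do not say.

This pair: a change of 0.3 kcal/mol in the difference, within the 0.5 kcal/mol that covers eight pairs in ten; and the 4-fluorophenyl member keeps the lower reaction energy from the gas phase to the conductor-like model of toluene.

How often such an estimate holds was counted on some computed cases of the class; for further cases it may hold less often.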